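`C[N-:7][N+:9]#[C:8]C(F)(F)F.COC(=O)[C:2]#[N:1]`

"What exactly is the barrier of this step, when one saddle point carries so many numbers?"

Begin with the ring of five reacting atoms in which the bonds change, N7, N9, C8, N1 and C2, in this reaction: `C[N-:7][N+:9]#[C:8]C(F)(F)F.COC(=O)[C:2]#[N:1]>>COC(=O)[c:2]1[n:7](C)[n:9][c:8](C(F)(F)F)[n:1]1`. The step drawn here, read from left to right, is a 1,3-dipolar cycloaddition of a nitrile imine to a nitrile. N9 links N7 to C8. N7 carries the methyl group, C8 carries the trifluoromethyl group, and N1 and C2 are the two atoms of the cyano group, with the ester group on C2. Two bonds form, C8-N1 and N7-C2, and the ring closes. How high is the barrier to that closure? And which kind of energy, which level and which medium belong to the answer?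

Start from one fixed convention: barriers are counted from the separated molecules; unless something else is named they are given in electronic energy, in the gas phase, at ωB97M-V/def2-TZVP//B3LYP-D3(BJ)/def2-SVP. On that footing the step has a 7.1 kcal/mol barrier in electronic energy above the separated molecules at ωB97M-V/def2-TZVP//B3LYP-D3(BJ)/def2-SVP in the gas phase.

Now change the kind of energy. Zero-point energy is the vibrational energy that a molecule retains even in its lowest vibrational state. Including it gives a 7.6 kcal/mol barrier in electronic energy with zero-point energy above the separated molecules at ωB97M-V/def2-TZVP//B3LYP-D3(BJ)/def2-SVP in the gas phase. Enthalpy brings a 7.5 kcal/mol barrier in enthalpy above the separated molecules at ωB97M-V/def2-TZVP//B3LYP-D3(BJ)/def2-SVP in the gas phase. Free energy comes next, with an 18.3 kcal/mol barrier in free energy (harmonic, 1 atm) above the separated molecules at ωB97M-V/def2-TZVP//B3LYP-D3(BJ)/def2-SVP in the gas phase. The treatment of the low modes then gives a 20.3 kcal/mol barrier in free energy (low modes after Grimme, 1 atm) above the separated molecules at ωB97M-V/def2-TZVP//B3LYP-D3(BJ)/def2-SVP in the gas phase. The standard state is the remaining choice: the harmonic treatment shows a 16.4 kcal/mol barrier in free energy (harmonic, 1 M) above the separated molecules at ωB97M-V/def2-TZVP//B3LYP-D3(BJ)/def2-SVP in the gas phase, and the treatment of the low modes shows an 18.4 kcal/mol barrier in free energy (low modes after Grimme, 1 M) above the separated molecules at ωB97M-V/def2-TZVP//B3LYP-D3(BJ)/def2-SVP in the gas phase.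

Return to the electronic energy and change the level instead. Here, with the saddle point and the minima on both sides kept as optimised at B3LYP-D3(BJ)/def2-SVP, the barrier in electronic energy above the separated molecules in the gas phase comes to 2.2 kcal/mol at B3LYP-D3(BJ)/def2-SVP, 5.9 kcal/mol at B3LYP-D3(BJ)/def2-TZVP, 7.5 kcal/mol at M06-2X/6-311+G(d,p), 7.5 kcal/mol at ωB97X-D/6-311+G(d,p) and 7.1 kcal/mol at ωB97M-V/def2-TZVP. Each of these can be set beside the level that made the geometries. Start with the basis set: set against B3LYP-D3(BJ)/def2-SVP, B3LYP-D3(BJ)/def2-TZVP//B3LYP-D3(BJ)/def2-SVP raises the barrier, counted from the separated molecules, by 3.7 kcal/mol, both in electronic energy in the gas phase. Two other functionals remain. For the first, set against B3LYP-D3(BJ)/def2-SVP, M06-2X/6-311+G(d,p)//B3LYP-D3(BJ)/def2-SVP raises the barrier, counted from the separated molecules, by 5.3 kcal/mol, both in electronic energy in the gas phase. For the second, set against B3LYP-D3(BJ)/def2-SVP, ωB97X-D/6-311+G(d,p)//B3LYP-D3(BJ)/def2-SVP raises the barrier, counted from the separated molecules, by 5.3 kcal/mol, both in electronic energy in the gas phase.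

Three continuum calculations change the medium. In the first, going from the gas phase to a conductor-like polarizable continuum model of toluene at B3LYP-D3(BJ)/def2-SVP, in electronic energy, raises the barrier, counted from the separated molecules, by 1.5 kcal/mol. In the second, going from the gas phase to a conductor-like polarizable continuum model of acetonitrile at B3LYP-D3(BJ)/def2-SVP, in electronic energy, raises the barrier, counted from the separated molecules, by 2.6 kcal/mol. In the third, going from the gas phase to the SMD (solvation model based on density) continuum model of acetonitrile at B3LYP-D3(BJ)/def2-SVP, in electronic energy, raises the barrier, counted from the separated molecules, by 2.3 kcal/mol.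

Where does the step lead? The path ends in the closed ring `COC(=O)c1nc(C(F)(F)F)nn1C`. The step has a reaction energy in electronic energy between the minima at the two ends of the path at B3LYP-D3(BJ)/def2-SVP in the gas phase that comes to -88.1 kcal/mol. The step shows a reaction energy in electronic energy between the minima at the two ends of the path at ωB97M-V/def2-TZVP//B3LYP-D3(BJ)/def2-SVP in the gas phase that comes to -92.2 kcal/mol.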